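An ester oxygen on one alkene carbon and two methyl groups on the other are what sit next to the reacting atoms in `[CH:4]#[N+:1][CH2-:6].CC(=O)O[CH:2]=[C:3](C)C>>CC(=O)O[C@H:2]1[CH:4]=[N:1][CH2:6][C:3]1(C)C`. As drawn, from left to right, this step is a 1,3-dipolar cycloaddition of a nitrile ylide to an alkene.

The nitrile ylide is a chain of three heavy atoms: C4, N1 and C6. C4 is the end carbon, with one hydrogen on it and a triple bond to N1. N1 stands in the middle and carries the formal plus charge. C6 is a methylene end, joined to N1 by a single bond, and it carries the formal minus charge.

The alkene has its double bond between C2 and C3. C2 carries one hydrogen and the oxygen of the ester group, and that oxygen is bonded to a carbonyl carbon with a methyl group on it. C3 carries two methyl groups and no hydrogen, so the two alkene carbons are different: one bears oxygen, the other bears carbon alone.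

The labels give the pairing of the ends. C4-C2 forms and C6-C3 forms, which makes two new carbon-carbon bonds, and no bond breaks in the drawing. C2-C3 drops to a single bond. The triple bond at C4 is drawn as a double bond to N1 in the product, and the formal charges on N1 and C6 are gone.

The product is a five-membered ring of four carbons and one nitrogen, with a carbon-nitrogen double bond in it. In this ring C2 is a stereocentre with the ester oxygen and one hydrogen, C3 is a quaternary carbon with its two methyl groups, C4 has its one hydrogen and C6 its two.

Both barriers count from the separated molecules, at B3LYP-D3(BJ)/def2-SVP, with geometries and harmonic frequencies of that level, as ideal gases at 298.15 K and 1 atm each; in this class two molecules meet at the saddle point. A Gibbs free energy of activation adds to the electronic barrier the changes in zero-point energy, thermal enthalpy and, times minus the temperature, entropy. The barrier goes from 8.8 kcal/mol in electronic energy to 22.4 kcal/mol in free energy: by +13.6 kcal/mol. Two molecules become one unit at the saddle point, so free motion turns into vibration: the entropy term alone comes to +12.9 kcal/mol. 104 reactions counted for the class: a median correction of +13.2 kcal/mol, four in five between +12.6 kcal/mol and +13.8 kcal/mol; here it lies inside that range. A margin of 0.6 kcal/mol around the electronic barrier plus 13.2 kcal/mol took in at least four in five of these reactions: keep it for a further reaction. Here: 8.8 kcal/mol plus 13.2 kcal/mol makes 22.0 kcal/mol, against 22.4 kcal/mol computed: 0.4 kcal/mol apart, inside the margin.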